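`CC(=O)[N-:6][N+:9](C)=[CH2:1].C[C:2](C#N)=[CH2:4]`

Two new bonds, C1-C2 and N6-C4, have to be made, and the double bonds C1-N9 and C2-C4 have to drop to single bonds, in `CC(=O)[N-:6][N+:9](C)=[CH2:1].C[C:2](C#N)=[CH2:4]>>CC(=O)[N:6]1[N:9](C)[CH2:1][C@@:2](C)(C#N)[CH2:4]1`. As drawn, from left to right, this step is a 1,3-dipolar cycloaddition of an azomethine imine to an alkene. The azomethine imine is `[CH2:1]=[N+:9](C)[N-:6]C(C)=O`, and its reacting unit is the chain of three atoms N6, N9 and C1. C1 is a methylene carbon with two hydrogens, joined by its double bond to N9. N9 carries the formal positive charge and a methyl group, and a single bond links it to N6. N6 carries the formal negative charge and an acetyl group, attached through the carbonyl carbon. The carbon-oxygen double bond of that acetyl group stands outside the bond changes as drawn. The alkene is `[CH2:4]=[C:2](C)C#N`. Its C4 end is a methylene carbon with two hydrogens. Its C2 end bears a methyl group and a cyano group and has no hydrogen. The pairing of the ends is set by the labels: C1 of the three-atom unit is joined to C2 of the alkene, and N6 to C4. The product `CC(=O)[N:6]1[CH2:4][C@:2](C)(C#N)[CH2:1][N:9]1C` holds a new five-membered ring of N6, N9, C1, C2 and C4, and both formal charges are gone. The nitrogen-nitrogen bond is now a ring bond, with the acetyl group on N6 and the methyl group on N9. C2 now bears four carbon substituents and is the one stereocentre specified in the drawn product. Electronic energies in the gas phase, barriers from the separated molecules; both levels on geometries from B3LYP-D3(BJ)/def2-SVP. From M06-2X/def2-TZVP to ωB97M-V/def2-TZVP this step's barrier goes from 8.7 kcal/mol to 8.7 kcal/mol: by 0.0 kcal/mol. For that change the class's median is -0.2 kcal/mol over 95 steps computed alike; eight of ten lie between -0.7 kcal/mol and +0.1 kcal/mol; this step lies inside that span. A small median move, -0.2 kcal/mol: what counts on a next step of this class computed alike is the allowance, 0.5 kcal/mol around the barrier at M06-2X/def2-TZVP with the median added: it held in eight of ten or more of these steps. On this step itself 8.7 kcal/mol with the median added gives 8.5 kcal/mol, 0.2 kcal/mol from the 8.7 kcal/mol at ωB97M-V/def2-TZVP: within that allowance; with nothing added the two barriers lie 0.0 kcal/mol apart; this step is one of the 95 steps counted.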